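Which bonds have to be made and broken, by their atom labels, in `Cl[C:6]#[N+:4][O-:7].FC(F)[C:1](C(F)(F)F)=[O:2]>>FC(F)[C@:1]1(C(F)(F)F)[O:7][N:4]=[C:6](Cl)[O:2]1`?

As drawn, from left to right, this step is a 1,3-dipolar cycloaddition of a nitrile oxide to a carbonyl group.

C6-O2 and O7-C1 are the new bonds on the product side. C6-O2 joins the nitrile carbon to the carbonyl oxygen, and O7-C1 joins the oxide oxygen to the carbonyl carbon. No drawn connection is lost outright: O2-C1 drops to a single bond, and C6-N4, drawn triple on the left, is drawn double on the right.

What are the two molecules on the left? One is the nitrile oxide, a chain in which C6 bears a chlorine atom and N4 links C6 to O7. N4 carries a formal positive charge and O7 a formal negative charge. The other is a ketone, whose carbonyl carbon C1 bears a difluoromethyl group and a trifluoromethyl group.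

What stands on the right? One molecule, a five-membered ring that runs from C1 through O7, N4, C6 and O2 and back to C1, with no formal charges. C1, with both fluorinated groups and both ring oxygens on it, is a stereocentre, drawn as one configuration. C6 carries its chlorine between N4 and O2.

The geometries come from B3LYP-D3(BJ)/def2-SVP and stay the same at both levels; reaction energies are differences between the separate, relaxed molecules of the two sides; electronic energies in the gas phase are used throughout. The reaction energy of this step is -50.2 kcal/mol at M06-2X/def2-TZVP, -52.7 kcal/mol at ωB97M-V/def2-TZVP, a shift of -2.5 kcal/mol. For this class (73 counted steps), the median shift is -2.1 kcal/mol, with eight of ten between -2.7 kcal/mol and -1.2 kcal/mol; among those counted, this step lies inside that span. For a further step in this class, the estimate of the reaction energy at ωB97M-V/def2-TZVP is the value at M06-2X/def2-TZVP less 2.1 kcal/mol; 0.9 kcal/mol is the margin (how far that span reaches from its median); that margin is on the change of level alone. This step by the rule: -50.2 kcal/mol less 2.1 kcal/mol comes to -52.3 kcal/mol; the value computed at ωB97M-V/def2-TZVP is -52.7 kcal/mol; the two values lie 0.4 kcal/mol apart, inside the margin.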